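The frontier orbitals come first, and they belong to two molecules: partner A is `F[c:9]1nc[cH:2][n:7][n:4]1`, which bears C2, N4, N7 and C9, and partner B is `[CH:3]#[C:5]Cc1cccc(OC)c1`, which bears C3 and C5. Partner A has the HOMO of partner A at -7.1 eV at B3LYP-D3(BJ)/def2-SVP and the LUMO of partner A at -2.7 eV at B3LYP-D3(BJ)/def2-SVP. Partner B has the HOMO of partner B at -6.0 eV at B3LYP-D3(BJ)/def2-SVP and the LUMO of partner B at -0.2 eV at B3LYP-D3(BJ)/def2-SVP. Which pairing of a filled orbital with an empty one lies closer in energy? The gap from the HOMO of partner A to the LUMO of partner B at B3LYP-D3(BJ)/def2-SVP, 6.9 eV, is larger than the gap from the HOMO of partner B to the LUMO of partner A at B3LYP-D3(BJ)/def2-SVP, 3.4 eV.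

The reaction as drawn is `F[c:9]1nc[cH:2][n:7][n:4]1.COc1cccc(C[C:5]#[CH:3])c1>>COc1cccc(C[c:5]2[cH:2]cn[c:9](F)[cH:3]2)c1.[N:7]#[N:4]`. The step drawn here, read from left to right, is a Diels-Alder reaction of a triazine or pyridazine with an alkyne in which dinitrogen leaves in the same kinetic step. From the saddle point the path followed at this level leads down to the aromatic ring and dinitrogen; at the bicyclic adduct's geometry, far below the saddle point, it crosses a nearly flat shelf, falling only a little, without stopping at a minimum: on this path cycloaddition and loss of dinitrogen are one step.

What do the drawn structures require? Partner A is a six-membered ring with three nitrogen atoms. Its fluorine atom sits on C9, which is bonded to N4; N4 is bonded to N7, and N7 to C2. C9 and C2 stand across the ring from each other. Partner B is a terminal alkyne: C3 bears a hydrogen atom, and C5 bears a methylene group linked to a methoxyphenyl ring. Two bonds form, C9-C3 and C2-C5, and two break, C9-N4 and N7-C2, and N4 and N7 leave as dinitrogen. The product ring holds one nitrogen atom, with fluorine on C9 and the methylene group on C5.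

Bond changes need a measure: charges are IAO charges and bond orders are Wiberg bond orders in the IAO basis, at B3LYP-D3(BJ)/def2-SVP. What does the saddle point look like, and how far has each bond come there? The optimised structure has 2.07 Å for C9-C3 and 2.23 Å for C2-C5 and 1.38 Å for C9-N4 and 1.38 Å for N7-C2 at the transition state. The two bonds that must break start from a C9-N4 distance of 1.32 Å at the reactant end of the path and an N7-C2 distance of 1.33 Å. The new contacts carry a bond order of 0.37 for C9-C3 at the transition state and a bond order of 0.31 for C2-C5. The ring bonds that must break hold a bond order of 1.20 for C9-N4 and a bond order of 1.28 for N7-C2. In terms of progress, C9-C3 has made 28% of its change in bond order, and C2-C5 has made 23% of its change in bond order. Likewise, C9-N4 has made 16% of its change in bond order, and N7-C2 has made 15% of its change in bond order. On average the four forming and breaking bonds stand at 20% of their change in bond order, and the transition state is early.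

In what sequence do the bonds change? Along the path C9-C3 changes before C9-N4, and along the path C2-C5 changes before N7-C2. Along the path N7-C2 and C9-N4 change together. The path runs in two stages through a single transition state, with no minimum between them.

Which partner gives electrons at the saddle point? Partner B has given up 0.09 e of charge at the transition state, and partner A has taken up 0.09 e of charge at the transition state.

Energies enter here: unless something else is named, an energy here is a free energy (harmonic, 1 M) at ωB97M-V/def2-TZVP on geometries from B3LYP-D3(BJ)/def2-SVP in the gas phase and a barrier is counted from the complex of the two partners. What does it cost to bend each partner into shape? The electronic distortion energy of partner B at B3LYP-D3(BJ)/def2-SVP in the gas phase, 12.4 kcal/mol, is smaller than that of partner A, 24.1 kcal/mol. Against this cost stands an electronic interaction energy of -20.3 kcal/mol between the two distorted partners at the transition state at B3LYP-D3(BJ)/def2-SVP in the gas phase.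

How high is the climb? The calculation gives a 31.7 kcal/mol barrier at ωB97M-V/def2-TZVP//B3LYP-D3(BJ)/def2-SVP in the gas phase, in free energy (harmonic, 1 M), above the complex of the two partners. Where does the step end? The step ends with a -97.5 kcal/mol reaction energy at ωB97M-V/def2-TZVP//B3LYP-D3(BJ)/def2-SVP in the gas phase, in free energy (harmonic, 1 M), between the minima at the two ends of the path.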